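Let us begin with what sits on the reacting atoms in `F/[CH:2]=[CH:8]/[CH:7]=[CH2:4].COC(OC)[CH:9]=[O:1]>>COC(OC)[C@H:9]1[C@@H:2](F)[CH:8]=[CH:7][CH2:4][O:1]1`. The diene here is `[CH2:4]=[CH:7]/[CH:8]=[CH:2]/F`, a butadiene with a fluorine on its end carbon C2, while the other end, C4, is a bare methylene. The aldehyde is `COC([CH:9]=[O:1])OC`: its carbonyl carbon C9 bears the dimethoxymethyl group, and its oxygen is O1. Two bonds form, C2-C9 and C4-O1. C9-O1 drops to a single bond, C2-C8 and C7-C4 drop to single bonds, and C8-C7 rises to a double bond. What we end up with is `COC(OC)[C@@H:9]1[O:1][CH2:4][CH:7]=[CH:8][C@@H:2]1F`, a ring of six atoms that contains O1 and keeps a double bond between C8 and C7.

Now we change one thing and leave the aldehyde alone. The group on C2 becomes the acetyl group in `[CH2:4]=[CH:7]/[CH:8]=[CH:2]/C(C)=O`, the methylthio group in `[CH2:4]=[CH:7]/[CH:8]=[CH:2]/SC` and the methyl group in `[CH2:4]=[CH:7]/[CH:8]=[CH:2]/C`. That position matters to us, as C2 is a reacting atom: the varied group stands directly on one end of the new carbon-carbon bond, and C9, the other end of that bond, holds the dimethoxymethyl group in all four members. We can sort the groups by the atom that touches C2. Two members attach through carbon, the acetyl member through a carbonyl carbon and the methyl member through a methyl carbon. The methylthio member attaches through sulfur and the fluoro member through fluorine. In every member the reacting atoms form a ring of six atoms at the transition state.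

What might we say before any energy goes on the board? The forecaster reasoned that the aldehyde would be the electrophilic partner and that the diene would have to supply electron density. It reasoned that the barrier should fall as the group on C2 became a better donor and should rise as that group became an acceptor. The forecaster argued that the sulfur lone pair would raise the diene's occupied orbital and give the methylthio member the lowest barrier. The methyl group should come next as a modest donor. The forecaster judged that fluorine would donate weakly through a lone pair and pull strongly through the bonds, and that this would leave the fluoro member slightly above the methyl member. The forecaster expected that the acetyl group would withdraw density from the diene and that this would give the acetyl member the highest barrier.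

Let us fix our convention: energies are given in electronic energy at ωB97M-V/def2-TZVP//B3LYP-D3(BJ)/def2-SVP in the gas phase and a barrier is counted from the separated molecules, unless something else is named. Each member's transition state is the endo one; the exo paths are not compared here. Now the barriers themselves. The blind forecast that the barriers would rise in the order the methylthio member, the methyl member, the fluoro member and the acetyl member does not hold: in rising order of the barrier in electronic energy above the separated molecules at ωB97M-V/def2-TZVP//B3LYP-D3(BJ)/def2-SVP in the gas phase: the acetyl member, 19.8 kcal/mol; the methyl member, 23.2 kcal/mol, and the fluoro member, 23.5 kcal/mol, and the methylthio member, 24.1 kcal/mol, about the same. Across the series we have a range of 4.3 kcal/mol between the lowest and the highest value of the barrier in electronic energy above the separated molecules at ωB97M-V/def2-TZVP//B3LYP-D3(BJ)/def2-SVP in the gas phase in the series. Beside it we can write a range of 4.1 kcal/mol between the lowest and the highest value of the barrier in electronic energy above the separated molecules at B3LYP-D3(BJ)/def2-SVP in the gas phase in the series.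

What else changes from member to member? We take the reaction energy next. In rising order of the reaction energy in electronic energy between the separate, relaxed molecules of the two sides at ωB97M-V/def2-TZVP//B3LYP-D3(BJ)/def2-SVP in the gas phase: the fluoro member, -31.4 kcal/mol; the acetyl member, -29.4 kcal/mol, and the methyl member, -29.2 kcal/mol, and the methylthio member, -29.0 kcal/mol, about the same.

Then we turn to the transition states, and we need one more convention on the board: the bond orders are of Wiberg's kind, in the IAO basis, at B3LYP-D3(BJ)/def2-SVP. As for the place on the path, the transition state is central in all four members. We start with the new carbon-carbon bond: in rising order of the length of C2-C9 at the transition state: the fluoro member, 2.03 Å; the methyl member, 2.07 Å; the methylthio member, 2.11 Å; the acetyl member, 2.17 Å. Now the new carbon-oxygen bond: in rising order of the length of C4-O1 at the transition state: the acetyl member, 1.93 Å, and the methylthio member, 1.95 Å, about the same; the methyl member, 2.00 Å; the fluoro member, 2.06 Å.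

Distances are one measure, and progress toward the product is another, so we go through the members in turn. For the fluoro group, C2-C9 has covered 47% of the way to its product bond order at the transition state of the fluoro member, and C4-O1 has covered 35% of the way to its product bond order. With the methyl group, C2-C9 has covered 47% of the way to its product bond order at the transition state of the methyl member, and C4-O1 has covered 38% of the way to its product bond order. Sulfur on C2 gives this: C2-C9 has covered 45% of the way to its product bond order at the transition state of the methylthio member, and C4-O1 has covered 43% of the way to its product bond order. Finally we come to the acetyl group, where C2-C9 has covered 40% of the way to its product bond order at the transition state of the acetyl member, and C4-O1 has covered 42% of the way to its product bond order. In that member, C4-O1 and C2-C9 are about equally far along at the transition state of the acetyl member.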